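The azide `Fc1ccc([N:5]=[N+:4]=[N-:8])cc1` has a para-fluorophenyl ring on N5, nothing on the terminal N8, and N4 in the middle with the formal plus charge. The alkene `CO[CH:9]=[CH2:2]` has a methoxy group on C9, with the oxygen bonded straight to that carbon, and C2 is a bare methylene end. So each molecule has one substituted end and one unsubstituted end, and there are two ways to line them up.

The fork, then. In `Fc1ccc([N:5]=[N+:4]=[N-:8])cc1.CO[CH:9]=[CH2:2]>>CO[C@@H:9]1[N:5](c2ccc(F)cc2)[N:4]=[N:8][CH2:2]1` the new bonds are N5-C9 and N8-C2, which puts the aryl nitrogen right next to the methoxy carbon in the ring. Full name for my notes: the substituted carbon at substituted nitrogen path. In `Fc1ccc([N:5]=[N+:4]=[N-:8])cc1.CO[CH:9]=[CH2:2]>>CO[C@@H:9]1[N:8]=[N:4][N:5](c2ccc(F)cc2)[CH2:2]1` the new bonds are N5-C2 and N8-C9, so the methoxy carbon is bonded to N8, with C2 between it and N5. That one is the substituted carbon at terminal nitrogen path. On either path N5-N4 drops to a single bond, and the alkene's carbon-carbon double bond drops to a single bond. The same five atoms end up in the ring both times, so all that differs is which carbon goes to which nitrogen.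

Here is what the forecaster reasoned from the drawings alone, with no numbers in hand. The oxygen lone pair should push electron density onto C2, and C9 should be the carbon best able to carry positive charge. The aryl group on N5 was thought to leave N8 as the electrophilic end of the azide. The forecaster argued that the filled orbital of the alkene and the empty orbital of the azide would match best with C2 bonding to N8. C9 would then go to N5. The forecaster reasoned that the opposite pairing would invert this polarity and would lose the oxygen's help at C9. The forecaster expected that the substituted carbon at substituted nitrogen path would have the lower barrier; it guessed a size for the gap as well.

Here the level is ωB97M-V/def2-TZVP//B3LYP-D3(BJ)/def2-SVP in the gas phase, energies are told in electronic energy and a barrier is measured from the separated molecules, save where something else is named. On the order of the two barriers, the blind forecast that the substituted carbon at substituted nitrogen path would have the lower barrier holds: the barrier in electronic energy above the separated molecules at ωB97M-V/def2-TZVP//B3LYP-D3(BJ)/def2-SVP in the gas phase on the substituted carbon at terminal nitrogen path, 23.8 kcal/mol, is higher than that on the substituted carbon at substituted nitrogen path, 19.8 kcal/mol. The blind forecast of 4.0 kcal/mol for the gap by which the substituted carbon at substituted nitrogen path would lie below the other, both barriers taken in electronic energy above the separated molecules at ωB97M-V/def2-TZVP//B3LYP-D3(BJ)/def2-SVP in the gas phase, came out exactly right, which counts as a hit.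

Stated for the pair as a whole, the substituted carbon at substituted nitrogen path is favoured over the substituted carbon at terminal nitrogen path, of the paths computed. Put as a plain difference, the barrier in electronic energy above the separated molecules at ωB97M-V/def2-TZVP//B3LYP-D3(BJ)/def2-SVP in the gas phase of the substituted carbon at substituted nitrogen path lies 4.0 kcal/mol below that of the substituted carbon at terminal nitrogen path. For the level behind the geometries, the barrier in electronic energy above the separated molecules at B3LYP-D3(BJ)/def2-SVP in the gas phase on the substituted carbon at terminal nitrogen path, 17.5 kcal/mol, is higher than that on the substituted carbon at substituted nitrogen path, 12.8 kcal/mol.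

Now for what the two saddle points look like. Charges are IAO charges and bond orders are Wiberg bond orders in the IAO basis, at B3LYP-D3(BJ)/def2-SVP. The transition state is early in both paths. Take the substituted carbon at substituted nitrogen path: N5-C9 has covered 26% of the way to its product bond order at the transition state of the substituted carbon at substituted nitrogen path, and N8-C2 has covered 43% of the way to its product bond order. At the transition state of the substituted carbon at substituted nitrogen path, N5-C9 is less advanced than N8-C2. The other path has its own pair of numbers. For the substituted carbon at terminal nitrogen path, N5-C2 has covered 35% of the way to its product bond order at the transition state of the substituted carbon at terminal nitrogen path, and N8-C9 has covered 36% of the way to its product bond order.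

Once the ring has closed, the two products differ only in where the methoxy carbon and the aryl nitrogen stand. For those products, the reaction energy in electronic energy between the separate, relaxed molecules of the two sides at ωB97M-V/def2-TZVP//B3LYP-D3(BJ)/def2-SVP in the gas phase on the substituted carbon at terminal nitrogen path, -28.9 kcal/mol, is higher than that on the substituted carbon at substituted nitrogen path, -31.6 kcal/mol.

Back to the transition states, this time to the two nitrogens that take up the new bonds. At N8, the charge on N8 at the transition state of the substituted carbon at terminal nitrogen path, -0.20 e, is more negative than that at the transition state of the substituted carbon at substituted nitrogen path, -0.17 e. At N5, the aryl nitrogen, the charge on N5 at the transition state of the substituted carbon at substituted nitrogen path, -0.22 e, is more negative than that at the transition state of the substituted carbon at terminal nitrogen path, -0.17 e.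

Does the charge on N5 at the transition state go along with the barrier in this pair?

In this pair the lower barrier in electronic energy above the separated molecules at ωB97M-V/def2-TZVP//B3LYP-D3(BJ)/def2-SVP in the gas phase goes with the more negative charge on N5 at the transition state.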